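The question: starting from the two structures, trace how the four-membered ring is built, which bonds change on the way, and how high the barrier stands.

Answer: the reaction as drawn is `O=[C:3]=[C:2](F)F.COC(OC)[C:5]#[C:9]C>>COC(OC)[C:5]1=[C:9](C)[C:3](=O)[C:2]1(F)F`.

Start with what the drawing shows. In the first molecule, C3 carries a doubly bonded oxygen and is joined by a second double bond to C2, and C2 bears two fluorine atoms. In the second molecule, C5 and C9 are the two ends of a carbon-carbon triple bond. C9 bears a methyl group. C5 bears a carbon that holds one hydrogen and two methoxy groups. In the product, C2 is bonded to C5 and C3 is bonded to C9, so the atoms C2, C3, C9 and C5 close a ring of four. Two bonds form, C2-C5 and C3-C9. C2-C3 drops to a single bond, and C9-C5, a triple bond in the reactant, is drawn as a double bond in the product. The oxygen stays on C3, the two fluorines stay on C2, the methyl group stays on C9, and the carbon with the two methoxy groups stays on C5.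

As drawn, from left to right, this step is a [2+2] cycloaddition of a ketene with an alkyne to a cyclobutenone.

That leaves what a drawing cannot tell: where the transition state lies, how high it stands, and how the two new bonds share out their change. For the energies, unless the sentence names something else, read every energy as electronic energy at B3LYP-D3(BJ)/def2-SVP in the gas phase and every barrier as measured from the complex of the two partners. For the bonds, by bond order is meant the Wiberg bond order in the IAO basis.

Where does the transition state lie? The transition state comes at 17% of the stretch of the path in which the bonds change. The pairs to look at are C3 with C9 and C2 with C5. Once 17% of the stretch of the path in which the bonds change lies behind, the electronic energy at B3LYP-D3(BJ)/def2-SVP in the gas phase has come to 8.3 kcal/mol above the complex of the two partners; C2-C5 measures 2.71 Å (bond order 0.08), C3-C9 measures 1.95 Å (0.34).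

The climb to this transition state comes out as an 8.3 kcal/mol barrier at B3LYP-D3(BJ)/def2-SVP in the gas phase, in electronic energy, above the complex of the two partners. Beside it stands a 9.9 kcal/mol barrier at ωB97M-V/def2-TZVP//B3LYP-D3(BJ)/def2-SVP in the gas phase, in electronic energy, above the complex of the two partners.

How far have the two forming bonds come at the transition state? The two forming bonds have made 21% of their change in bond order at the transition state, on average: by that measure (under 40% early, over 60% late) it is early; where it lies on the way, in per cent of the stretch, is another measure.

Do C2-C5 and C3-C9 change together or one after the other? Along the path C2-C5 lags behind C3-C9. Bond by bond, C3-C9 reaches half of its change at 22% of the stretch of the path in which the bonds change, and C2-C5 reaches half of its change at 67% of that stretch. The path runs in two stages through a single transition state, with no minimum between them.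

Now C2 and C5 are the atoms to look at, with C3 and C9 beside them. Once 75% of the stretch of the path in which the bonds change lies behind, the electronic energy at B3LYP-D3(BJ)/def2-SVP in the gas phase has come to 10.9 kcal/mol below the complex of the two partners; C2-C5 measures 2.02 Å (bond order 0.60), C3-C9 measures 1.52 Å (0.89).

The point at 75% of that stretch is not the path's end: its energy stands 56.5 kcal/mol above the minimum at the product end of the path. The step as a whole carries a -67.4 kcal/mol reaction energy at B3LYP-D3(BJ)/def2-SVP in the gas phase, in electronic energy, between the minima at the two ends of the path.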